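We start with what the drawing gives us, before any calculation enters. The first molecule on the board is `CC/[CH:7]=[N+:1](/C)[CH2-:9]`. C7 carries an ethyl group and one hydrogen and is double-bonded to N1. N1 carries a methyl group and the formal positive charge. C9 is a bare methylene end with the formal negative charge. The second molecule is `COC[C:4]#[CH:5]`. Its triple bond runs between C4, which carries the methoxymethyl group, and C5, which carries a hydrogen.

The ends of the unit made of C7, N1 and C9 can meet the ends of the triple bond in two ways, so we have a fork. Let us draw the substituted carbon at unsubstituted carbon path, where the ethyl-bearing C7 meets the bare C5: `CC/[CH:7]=[N+:1](/C)[CH2-:9].COC[C:4]#[CH:5]>>CC[C@@H:7]1[N:1](C)[CH2:9][C:4](COC)=[CH:5]1`. Here C7-C5 forms and C9-C4 forms, and the product is `CC[C@H:7]1[CH:5]=[C:4](COC)[CH2:9][N:1]1C`. Next we draw the substituted carbon at substituted carbon path, where C7 meets the methoxymethyl-bearing C4: `CC/[CH:7]=[N+:1](/C)[CH2-:9].COC[C:4]#[CH:5]>>CC[C@H:7]1[N:1](C)[CH2:9][CH:5]=[C:4]1COC`. Here C7-C4 forms and C9-C5 forms, and the product is `CC[C@@H:7]1[C:4](COC)=[CH:5][CH2:9][N:1]1C`. On both paths C7-N1 drops to a single bond, and the triple bond becomes a double bond between C4 and C5. Both products hold a ring of five atoms with N1 in it. In the first product C4 is bonded to C9, and in the second product C4 is bonded to C7.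

What would one expect from these drawings alone? The forecaster reasoned that the methoxymethyl arm would have to turn away from the ethyl group on the path joining C7 to C4. The forecaster expected that the two groups would end up on opposite sides of the forming ring on the other path. The forecaster thought that the ethyl group would raise the electron density at C7 and make it the more nucleophilic end. It reasoned that the methoxymethyl group would withdraw weakly and leave C5 as the site with the larger acceptor weight. The forecaster judged that C7 to C5 and C9 to C4 should be the best bonding match. The forecaster expected that the substituted carbon at unsubstituted carbon path would have the lower barrier.

Unless the sentence names something else, read every energy as electronic energy at ωB97M-V/def2-TZVP on geometries from B3LYP-D3(BJ)/def2-SVP in the gas phase and every barrier as measured from the separated molecules. As to the two barriers, the blind forecast that the substituted carbon at unsubstituted carbon path would have the lower barrier does not hold: the barrier in electronic energy above the separated molecules at ωB97M-V/def2-TZVP//B3LYP-D3(BJ)/def2-SVP in the gas phase on the substituted carbon at substituted carbon path, -0.2 kcal/mol, and that on the substituted carbon at unsubstituted carbon path, -0.2 kcal/mol, are about the same. Set side by side in one line on the board, the barrier in electronic energy above the separated molecules at ωB97M-V/def2-TZVP//B3LYP-D3(BJ)/def2-SVP in the gas phase of the substituted carbon at unsubstituted carbon path and that of the substituted carbon at substituted carbon path lie 0.0 kcal/mol apart, which counts as about the same. The substituted carbon at substituted carbon path and the substituted carbon at unsubstituted carbon path lie too close to name a winner.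

Now we turn to the two products we drew at the start. With both rings closed, the reaction energy in electronic energy between the separate, relaxed molecules of the two sides at ωB97M-V/def2-TZVP//B3LYP-D3(BJ)/def2-SVP in the gas phase on the substituted carbon at substituted carbon path, -87.0 kcal/mol, and that on the substituted carbon at unsubstituted carbon path, -86.7 kcal/mol, are about the same.

Next we step back to the saddle points. On either path the reacting atoms C7, N1, C9, C4 and C5 form a ring of five atoms there. Bond orders are Wiberg bond orders in the IAO basis and charges are IAO charges, at B3LYP-D3(BJ)/def2-SVP. Where on the path do the two saddle points stand? The transition state is early in both paths. Does one new bond run ahead of the other? At the transition state of the substituted carbon at unsubstituted carbon path, C7-C5 and C9-C4 are about equally far along. On the rival path, at the transition state of the substituted carbon at substituted carbon path, C9-C5 and C7-C4 are about equally far along. Placing the two saddle points next to each other, the two paths are about the same in the mean share of their change in bond order that the two forming bonds have made, the charge on C7 and the synchronicity, all at the transition state.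

What can we still write in two columns? The charges on the carbons that take part in the new bonds. In the left column we write C9 with a charge of -0.34 e at the transition state of the substituted carbon at unsubstituted carbon path, C5 with a charge of -0.27 e and C4 with a charge of -0.09 e. In the right column we write C9 with a charge of -0.32 e at the transition state of the substituted carbon at substituted carbon path, C5 with a charge of -0.26 e and C4 with a charge of -0.09 e.

One pair of numbers remains for the board, from the calculation that supplied the geometries. Finally, the barrier in electronic energy above the separated molecules at B3LYP-D3(BJ)/def2-SVP in the gas phase on the substituted carbon at substituted carbon path, -3.0 kcal/mol, and that on the substituted carbon at unsubstituted carbon path, -3.0 kcal/mol, are about the same.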